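`C[N+:4](=[CH2:8])[N-:3]C(=O)C(F)(F)F.Br[C:9]#[CH:5]`

An acyl carbonyl carrying a trifluoromethyl group sits on N3, a methyl group sits on N4, and a bromine atom sits on C9 in `C[N+:4](=[CH2:8])[N-:3]C(=O)C(F)(F)F.Br[C:9]#[CH:5]>>C[N:4]1[CH2:8][CH:5]=[C:9](Br)[N:3]1C(=O)C(F)(F)F`. As drawn, from left to right, this step is a 1,3-dipolar cycloaddition of an azomethine imine to an alkyne. The first reactant, `C[N+:4](=[CH2:8])[N-:3]C(=O)C(F)(F)F`, offers a chain of three reacting atoms, N3, N4 and C8. N3 bears the formal negative charge, and N4 bears the formal positive charge and is joined to the methylene carbon C8 by a double bond. The second reactant, `Br[C:9]#[CH:5]`, is a terminal alkyne: C9 and C5 share a triple bond, and C5 bears one hydrogen. Two bonds form, C8-C5 and N3-C9, each joining an end of the three-atom chain to an alkyne carbon. C8-N4 drops to a single bond, and C5-C9 becomes a double bond. In `C[N:4]1[CH2:8][CH:5]=[C:9](Br)[N:3]1C(=O)C(F)(F)F` a five-membered ring is new and the formal charges are gone. C8, now a saturated ring carbon, bears two hydrogens, and C5 and C9 are the two alkene carbons of the ring, with C9 bonded to N3 and bromine. Barriers from the separated molecules, in electronic energy, in the gas phase, on geometries optimised at B3LYP-D3(BJ)/def2-SVP. +3.3 kcal/mol: by so much this step's barrier moves from B3LYP-D3(BJ)/def2-SVP, 7.3 kcal/mol, to B3LYP-D3(BJ)/def2-TZVP, 10.6 kcal/mol. Among the 54 steps of its class computed alike the median move is +3.3 kcal/mol; between +2.9 kcal/mol and +4.3 kcal/mol lie eight of ten: this step lies inside that span. What carries over to a next step computed alike is the barrier at B3LYP-D3(BJ)/def2-SVP plus the class's median, with an allowance of 1.0 kcal/mol, as an estimate of the barrier at B3LYP-D3(BJ)/def2-TZVP: the sum lay that near in eight of ten or more of the steps counted. Left as it stands, this step's 7.3 kcal/mol at B3LYP-D3(BJ)/def2-SVP lies 3.3 kcal/mol from its barrier at B3LYP-D3(BJ)/def2-TZVP; adding the median gives 10.6 kcal/mol and leaves 0.0 kcal/mol: within the allowance. This step belongs to the 54 steps counted.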